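I start with the drawing: `N#Cc1cccc([CH2:7][OH:3])c1.C/[CH:6]=[N:8]/C>>N#Cc1cccc([CH:7]=[O:3])c1.C[CH2:6][NH:8]C`. C7 carries O3, H7 and a benzene ring, and the cyano group stands meta to C7 on that ring. O3 carries H3. On the other molecule, C6 carries a methyl group and is double-bonded to N8. N8 carries a methyl group of its own. The cyano group and both methyl groups stay as drawn on the two sides.

Now I count the changes. H7 leaves C7 and ends on C6. H3 leaves O3 and ends on N8. Two bonds break: H7-C7 and O3-H3. Two bonds form: H7-C6 and H3-N8. C7-O3 rises to a double bond. C6-N8 drops to a single bond.

The step drawn here, read from left to right, is an uncatalysed transfer of two hydrogens from an alcohol to an imine.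

I fix the structures next. The saddle point and the minima on both sides were optimised at B3LYP-D3(BJ)/def2-SVP. Every other level here is a single point on those structures. I have three questions. What does each other level do to the barrier? How high is the barrier at each level? What energy separates the two sides of the drawing at each level?

What follows is electronic energy at B3LYP-D3(BJ)/def2-SVP in the gas phase wherever nothing else is named, with each barrier counted from the separated molecules.

I take the shifts in order of the names: one basis set, then another, then a different functional with its own basis set. I begin with the first change of basis set. Going from B3LYP-D3(BJ)/def2-SVP to B3LYP-D3(BJ)/6-31G(d)//B3LYP-D3(BJ)/def2-SVP, in electronic energy in the gas phase, raises the barrier, counted from the separated molecules, by 1.6 kcal/mol. I move on to the second basis set. Going from B3LYP-D3(BJ)/def2-SVP to B3LYP-D3(BJ)/def2-TZVP//B3LYP-D3(BJ)/def2-SVP, in electronic energy in the gas phase, raises the barrier, counted from the separated molecules, by 4.8 kcal/mol. Now I change the functional as well. Going from B3LYP-D3(BJ)/def2-SVP to M06-2X/6-311+G(d,p)//B3LYP-D3(BJ)/def2-SVP, in electronic energy in the gas phase, raises the barrier, counted from the separated molecules, by 10.0 kcal/mol.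

I want the barriers themselves now, in the same order. The step starts with a barrier in electronic energy above the separated molecules at B3LYP-D3(BJ)/def2-SVP in the gas phase that comes to 15.7 kcal/mol. Next I write down a barrier in electronic energy above the separated molecules at B3LYP-D3(BJ)/6-31G(d)//B3LYP-D3(BJ)/def2-SVP in the gas phase that comes to 17.3 kcal/mol. Then comes a barrier in electronic energy above the separated molecules at B3LYP-D3(BJ)/def2-TZVP//B3LYP-D3(BJ)/def2-SVP in the gas phase that comes to 20.5 kcal/mol. The list closes with a barrier in electronic energy above the separated molecules at M06-2X/6-311+G(d,p)//B3LYP-D3(BJ)/def2-SVP in the gas phase that comes to 25.7 kcal/mol.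

The third question remains, and I keep the same order for it. Between the two sides of the drawing, the calculation has a reaction energy of -7.3 kcal/mol in electronic energy between the separate, relaxed molecules of the two sides at B3LYP-D3(BJ)/def2-SVP in the gas phase. The next entry is a reaction energy of -8.4 kcal/mol in electronic energy between the separate, relaxed molecules of the two sides at B3LYP-D3(BJ)/6-31G(d)//B3LYP-D3(BJ)/def2-SVP in the gas phase. After that I note a reaction energy of -5.8 kcal/mol in electronic energy between the separate, relaxed molecules of the two sides at B3LYP-D3(BJ)/def2-TZVP//B3LYP-D3(BJ)/def2-SVP in the gas phase. I finish with a reaction energy of -4.2 kcal/mol in electronic energy between the separate, relaxed molecules of the two sides at M06-2X/6-311+G(d,p)//B3LYP-D3(BJ)/def2-SVP in the gas phase.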